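The groups at the reacting atoms can be read straight off the drawing of `[C-:1]#[O+:2].CC[C:8](=O)[NH:6]O>>CC[C:8](=O)[C:1](=[O:2])[NH:6]O`: C8 is a carbonyl carbon that carries an ethyl group and is joined to N6, and N6 carries a hydrogen and a hydroxyl group. A carbon-carbon bond forms, a carbon-nitrogen bond forms, a carbon-nitrogen bond breaks and a carbon-oxygen triple bond becomes a double bond: this step and the other members of its class, steps that start from two molecules, taken from a public data set and computed anew, share this pattern of bonds. For the class it counts which bonds change and which of them share an atom, nothing else in the molecules; no member has more than 10 non-hydrogen atoms. The first molecule is carbon monoxide, a lone carbon C1 joined to O2 by a triple bond, drawn with a formal negative charge on C1 and a formal positive charge on O2. The second molecule, with the groups just named, is an amide of propanoic acid that bears a hydroxyl group on its nitrogen. Both new bonds end at C1, the one carbon of carbon monoxide: C8-C1 forms and N6-C1 forms, in the same step in which N6-C8 breaks. These three bonds all lie among C1, C8 and N6, and at the saddle point those three reacting atoms form a three-membered ring, with O2 outside it. C1-O2, a triple bond in carbon monoxide, is a double bond in the product. New in the product is a carbonyl carbon C1 that stands between C8 and N6: C8 now bears C1 where it bore N6, N6 bears C1 where it bore C8, and two carbonyl groups stand side by side. The product is drawn with no formal charges. Measured from the separated molecules, the two barriers share one level, B3LYP-D3(BJ)/def2-SVP, which also gave geometries and harmonic frequencies; each gas counts as ideal, 1 atm, 298.15 K; in this class two molecules meet at the saddle point. Three terms lead from the electronic barrier to the free energy of activation: zero-point energy, thermal enthalpy, and minus the temperature times the entropy, each as a change. +11.2 kcal/mol: that is the correction of this step, whose barrier is 50.7 kcal/mol in electronic energy and 61.9 kcal/mol in free energy. By itself the entropy term is +11.9 kcal/mol: two molecules that moved freely are one unit at the saddle point, and that motion is now vibration. In the 66 steps counted for this class the median correction is +10.5 kcal/mol, four in five from +9.5 kcal/mol to +11.4 kcal/mol; this step's correction lies inside that range. For a further step of the class: its electronic barrier plus 10.5 kcal/mol, margin 1.0 kcal/mol: enough in at least four of five counted steps. 50.7 kcal/mol plus 10.5 kcal/mol makes 61.2 kcal/mol; computed: 61.9 kcal/mol; the gap, 0.7 kcal/mol, lies inside the margin. On the same geometries the more reliable ωB97M-V/def2-TZVP gives this step an electronic barrier of 58.1 kcal/mol.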